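Start with the groups on the atoms that react, and read them off this reaction: `C[C:4](=O)[C@@:7]1(C)[CH:6]=[CH:3][C:1](C)=[CH:9]1>>C[C:4](=O)[C@@H:6]1[C:7](C)=[CH:9][C:1](C)=[CH:3]1`. The step drawn here, read from left to right, is a [1,5]-sigmatropic shift of an acyl group around a cyclopentadiene ring.

What sits on C7? Two carbon groups: an acetyl group, joined through its carbonyl carbon C4, and a methyl group. With its two ring neighbours, C6 and C9, these give C7 four carbon partners, all different, and C7 is the stereocentre of the reactant. And what sits next to it? C6 carries one hydrogen, as does C9. Go on around the ring and you meet C3, again with one hydrogen, and then C1, which holds a methyl group. The reactant has a five-membered ring of carbon atoms. It runs C7, C6, C3, C1, C9 and back to C7, with double bonds between C6 and C3 and between C1 and C9.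

Which bonds must change? The acetyl group leaves C7 for its neighbour C6: C4-C7 breaks and C4-C6 forms. Within the acetyl group, C4 stays bonded to its oxygen and its methyl group. What happens to the double bonds? C6-C3 drops to a single bond, and C3-C1 rises to a double bond. On the other side of the ring, C1-C9 drops to a single bond, and C7-C9 rises to a double bond.

What is new in the product? C6 now bears the acetyl group beside its hydrogen and is the new stereocentre, while C7 bears its methyl group alone.

Both barriers are electronic energies in the gas phase, counted from the reactant at its lowest located minimum, on geometries from B3LYP-D3(BJ)/def2-SVP. 27.2 kcal/mol at B3LYP-D3(BJ)/def2-SVP, 30.2 kcal/mol at ωB97M-V/def2-TZVP: this step's barrier moves by +3.0 kcal/mol between the two. That move has a median of +2.2 kcal/mol in its class (136 steps computed alike) and runs from 0.0 kcal/mol to +3.3 kcal/mol in eight of ten: this step lies inside that span. The barrier at B3LYP-D3(BJ)/def2-SVP with the class's median added came within 2.2 kcal/mol of the barrier at ωB97M-V/def2-TZVP in eight of ten or more of these steps: allow for as much on a next step of the class. For this step too the sum came within the allowance: 29.4 kcal/mol, 0.8 kcal/mol from its barrier at ωB97M-V/def2-TZVP; with nothing added the two barriers lie 3.0 kcal/mol apart; this step is itself among the 136 steps counted.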